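Student: When someone quotes a barrier for this fragmentation, how does the number depend on the level it was taken at?

Tutor: Start with the molecule, `[H]/N=[CH:6]/[NH:2][C:3](=C)[OH:4]`. The nitrogen N2 carries one hydrogen and sits between two carbons. On one side is C6, which bears a hydrogen and a double bond to an imine nitrogen. On the other side is C3, which bears the hydroxyl oxygen O4 and a double bond to a terminal methylene group. The products are `[H]/N=[CH:6]/[OH:4]` and `C=[C:3]=[NH:2]`. Compare the two sides atom by atom. O4 keeps its hydrogen but changes its carbon: C3-O4 breaks and C6-O4 forms. N2 stays with C3 and lets go of the other carbon: N2-C6 breaks, and N2-C3 rises to a double bond. The hydroxyl group and the nitrogen trade places between two carbons, so the four atoms N2, C3, O4 and C6 carry all of the change. At the saddle point these reacting atoms form a ring of four atoms.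

The saddle point and the minima on both sides of it were optimised at B3LYP-D3(BJ)/def2-SVP in the gas phase. The other two levels are single points on those same structures. That leaves three things open. What does going to each of the other levels do to the barrier? How high is the barrier at each of them? And where do the products lie relative to the reactant?

A convention comes before any energy: unless something else is named, an energy here is an electronic energy at B3LYP-D3(BJ)/def2-SVP in the gas phase, and a barrier is counted from the minimum at the reactant end of the path.

Take the shifts to begin with, one level after the other. According to the calculation, going from B3LYP-D3(BJ)/def2-SVP to M06-2X/def2-TZVP//B3LYP-D3(BJ)/def2-SVP, in electronic energy in the gas phase, lowers the barrier, counted from the minimum at the reactant end of the path, by 3.2 kcal/mol. For the remaining level, going from B3LYP-D3(BJ)/def2-SVP to ωB97M-V/def2-TZVP//B3LYP-D3(BJ)/def2-SVP, in electronic energy in the gas phase, lowers the barrier, counted from the minimum at the reactant end of the path, by 4.6 kcal/mol.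

Now the barriers themselves, in the same order of levels: keeping the structures of the saddle point and of the minima on both sides as B3LYP-D3(BJ)/def2-SVP gave them, the barrier in electronic energy above the minimum at the reactant end of the path in the gas phase is 88.3 kcal/mol at B3LYP-D3(BJ)/def2-SVP, 85.1 kcal/mol at M06-2X/def2-TZVP and 83.7 kcal/mol at ωB97M-V/def2-TZVP.

The reaction energies belong in a paragraph of their own. At the geometry's own level the step has a reaction energy in electronic energy between the minima at the two ends of the path at B3LYP-D3(BJ)/def2-SVP in the gas phase that comes to 31.9 kcal/mol. The next level yields a reaction energy in electronic energy between the minima at the two ends of the path at M06-2X/def2-TZVP//B3LYP-D3(BJ)/def2-SVP in the gas phase that comes to 26.7 kcal/mol. The last single point comes out with a reaction energy in electronic energy between the minima at the two ends of the path at ωB97M-V/def2-TZVP//B3LYP-D3(BJ)/def2-SVP in the gas phase that comes to 26.1 kcal/mol.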